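`[CH:8]#[N+:3][S-:1].CS[CH:4]=[CH2:2]>>CS[C@H:4]1[CH:8]=[N:3][S:1][CH2:2]1`

`Fc1ccccc1[C:8]#[N+:3][S-:1].CS[CH:4]=[CH2:2]>>CS[C@@H:4]1[C:8](c2ccccc2F)=[N:3][S:1][CH2:2]1`

Taken from left to right as drawn, the one reaction is a 1,3-dipolar cycloaddition of a nitrile sulfide to an alkene and so is the other. Both the hydrogen member and the 2-fluorophenyl member take the same alkene partner, in which a double bond joins C4, the carbon bearing the methylsulfanyl group, to the methylene carbon C2. The same three-atom unit faces it on the left-hand side of each reaction: C8 is triply bonded to N3, and N3 is singly bonded to S1, with a positive formal charge on N3 and a negative one on S1. The right-hand side of each reaction is one molecule, a five-membered ring that runs from C4 through C8, N3, S1 and C2 back to C4, and it carries no formal charges. Two bonds are new there: C8-C4 forms, and S1-C2 forms. C8-N3 drops to a double bond, and C4-C2 drops to a single bond. The one changed group stands on C8, an atom whose bonds change: the hydrogen member has a hydrogen atom there, and the 2-fluorophenyl member has a 2-fluorophenyl group, attached through a ring carbon whose neighbour in the benzene ring bears the fluorine. On the left-hand side, C8 is the end of the three-atom unit; on the right-hand side, it is the ring member between C4 and N3. The fluorine atom sits on no atom whose bonds change.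

In the solvent model no structure is relaxed again: reactants and products stand as optimised in the gas phase; a reaction energy is, for both members, the difference between the separate, relaxed molecules of the two sides, left-hand side subtracted from right-hand side; lower means more negative or less positive, and a lower member is named only where the two differ by more than 1.0 kcal/mol; neither the kind of energy nor the level changes: each number is an electronic reaction energy at B3LYP-D3(BJ)/def2-SVP. In the gas phase the hydrogen member shows a reaction energy of -46.0 kcal/mol, the 2-fluorophenyl member one of -44.6 kcal/mol; the hydrogen member's reaction energy is the lower of the two, by 1.4 kcal/mol. The reaction energies in a conductor-like polarizable continuum model of toluene are -44.8 kcal/mol (the hydrogen member) and -43.4 kcal/mol (the 2-fluorophenyl member), so that the hydrogen member lies 1.4 kcal/mol lower. Subtracting the hydrogen member's reaction energy from the 2-fluorophenyl member's gives the energy of a formal exchange: the 2-fluorophenyl member's reaction forwards, the hydrogen member's backwards. The hydrogen member's reaction energy shifts by +1.2 kcal/mol between the gas phase and the conductor-like model of toluene; the 2-fluorophenyl member's shifts by +1.2 kcal/mol; the difference is +1.4 kcal/mol both times: unchanged to the tenth. In this class, where 1,131 pairs of 621 reactions are counted, signs aside, the median is 1.4 kcal/mol for a reaction energy's shift and 0.4 kcal/mol for a difference's change, and 0.8 kcal/mol bounds the change in eight pairs out of ten; a lower member is named in the gas phase in 879 pairs; in the conductor-like model of toluene that member stays lower in 854, gives way in 1, and the call is too close in 24; this pair was itself counted. For a pair of the class that was not counted, take the difference as it stands in the gas phase and use that value in the conductor-like model of toluene: eight pairs out of ten stay within 0.8 kcal/mol; of the 879 ranked pairs the ranking survives in 854; the 0.4 kcal/mol of a difference compares with 1.4 kcal/mol for a reaction energy on its own: at least double; what is measured is the change of medium, not the error of the continuum model. The rule holds exactly here: the difference is the same to the tenth at both settings; the hydrogen member stays the lower member, in the gas phase and in the conductor-like model of toluene.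

How often such an estimate holds was counted on some computed cases of the class; for further cases it may hold less often.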